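Two bonds are at stake in `N(c1ccccc1)c1c2c([n:4]cn1)n(C)cn2.C(=C)[CH2:5][Br:9]>>[CH2:5](C=C)[n+:4]1c2n(cnc2c(nc1)Nc1ccccc1)C.[Br-:9]`: N4-C5 forms and C5-Br9 breaks. In kind, the step is a displacement of halide from an alkyl halide by the ring nitrogen of a pyridine-type heteroarene. In the reactants N4 is a ring nitrogen with no substituent, one of several nitrogens in the substrate; the others include the one that bears the methyl group and the one that links the ring to the phenyl group. The allyl bromide contributes its methylene carbon C5, which carries the vinyl group and is bonded to Br9. In the products N4 bears a formal positive charge, and Br9 stands alone as bromide.

One saddle point lies between these two sides, and the questions concern how it is quoted. How high is it? Does the figure stay the same when electronic energy gives way to free energy? Does it stay the same when the zero of the count moves?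

For the discussion that follows, barriers count from the separated molecules, in gas-phase electronic energy, if nothing else is said. Behind both geometries and energies stands OrbMol v2, which is a neural network potential. On that convention this step has a 27.5 kcal/mol barrier in electronic energy above the separated molecules. The path started from one initial conformer.

The next kind of energy brings in the treatment of low modes after Grimme, in which each vibration's entropy lies between that of a harmonic oscillator and that of a free rotor, the softer the vibration the closer to the rotor, while zero-point energy and enthalpy stay harmonic. Under that treatment the calculation places the step at a 41.7 kcal/mol barrier in free energy (low modes treated after Grimme, 298 K, 1 atm) above the isolated molecules. Put as a shift, in free energy, the barrier from the separated molecules stands 14.2 kcal/mol above its value in electronic energy.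

Two partners also offer a second zero, the pair that they form, and this changes the figure for the very same saddle point. The step then shows a 34.4 kcal/mol barrier in electronic energy above the partners' complex. Set beside the first figure, counting from the complex of both partners instead of the separated molecules puts 6.9 kcal/mol on the electronic barrier. The matching figure for the other kind of energy is a 35.6 kcal/mol barrier in free energy above the partners' complex. The potential imitates ωB97M-V in def2-TZVPD.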